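How high is the barrier when two aromatic rings have to swing past each other? Time to read the drawings. Here is molecule A, `c1(-c2[nH]c([c:6]([c:4]([cH:3]2)-[c:2]2[c:7]([O:1]C)cc(c[c:9]2[O:8]C)OC)C#N)=O)c(C)cc(O)c(C(C)C)c1`, and here is molecule B, `CC(C)(c1nn(c2c1N=C(CNC2=O)c1cc[c:13]([O:17]C)[c:10]([cH:16]1)-[c:19]1[cH:15]cc(OC)c[c:11]1[O:14]C)CCO)C`. Each shows the passage of two linked aromatic rings through a common plane. Both axes join a pair of six-membered rings, and in both a benzene ring with methoxy groups sits at one end, with a further methoxy group opposite the axis. The partner rings part ways: the C4 ring of molecule A holds a ring nitrogen and a carbonyl group, while the C10 ring of molecule B is a benzene ring. The neural network potential OrbMol v2 gave both geometries and energies. Notes on the flanks come next. Around C2-C4 of molecule A, C6 bears a cyano group, C3 bears a hydrogen, C7 bears a methoxy group and C9 bears a methoxy group. Next to the axis of molecule B, C11 bears a methoxy group, C15 bears a hydrogen, C13 bears a methoxy group and C16 bears a hydrogen. Each ring in molecule B carries a hydrogen beside the axis, while in molecule A only the C4 ring does. The rest of each structure hangs off the outer edge: a second benzene ring with a hydroxy group on the C4 ring, and a seven-membered ring fused to a five-membered ring on the C10 ring.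

Molecule A goes first. Going through the plane brings C7 of molecule A past C3 and C9 past C6. The twist of one ring against the other of molecule A goes from about 60° in the first minimum to 7° in the transition structure and to about 60° in the second minimum. C9-O8 of molecule A turns as well on the way. Where C7 of molecule A passes C3, the nearest approach is O1···H3 at 1.95 Å. The zero is the first minimum, with gas-phase electronic energy. The climb to that top comes to a barrier of 23.0 kcal/mol for molecule A. One starting conformer of each molecule was followed. The end of molecule A lies at 0.6 kcal/mol against the start, which counts as level. The potential imitates ωB97M-V in def2-TZVPD.

On to the second drawing. In the flat form of molecule B C13 lines up with C15, and C16 with C11. The twist of one ring against the other of molecule B goes from about 55° in the first minimum to 1° in the transition state and to about 55° in the second minimum. At the saddle point, where C13 of molecule B meets C15, O17···H15 is down to 1.94 Å. On the edge where C16 of molecule B faces C11, the closest contact at the transition state is H16···O14 at 1.91 Å. The same climb here gives a barrier of 9.2 kcal/mol for molecule B. End minus start of molecule B is 0.0 kcal/mol, too little to call one the lower. Each molecule has one computed transition state here, and more may exist. Now set the two side by side. Molecule A has the higher barrier, 13.8 kcal/mol above that of molecule B. Back to the two drawings, number in hand. These are different molecules, so a gap in barrier need not come from the axis alone.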